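In `[F:9][C:3][F:5].CCC(C)(C)[C:6]#[CH:2]>>CCC(C)(C)[C:6]1=[CH:2][C@:3]1([F:9])[F:5]`, the bonds to be made are C3-C2 and C3-C6. The step drawn here, read from left to right, is an addition of a singlet carbene to an alkyne (a cyclopropene forms).

Does any bond have to break outright? None is drawn as breaking.

What does the carbene bring to the step? `[F:9][C:3][F:5]` is difluorocarbene, a single carbon, C3, bonded to F9 and F5 and to nothing else.

What does the alkyne bring? `[CH:2]#[C:6]C(C)(C)CC` is a terminal alkyne with a triple bond between C2 and C6. C2 is the end carbon and bears one hydrogen. C6 bears the alkyl group, a carbon that carries two methyl groups and an ethyl group.

Where do the atoms end up? In `CCC(C)(C)[C:6]1=[CH:2][C:3]1([F:9])[F:5]`, C3, C2 and C6 make up a three-membered ring, and the triple bond has become a double bond between C2 and C6 inside it. C3 now has four neighbours, F9, F5, C2 and C6. C3-C2 ends at the carbon with the hydrogen, and C3-C6 at the carbon with the alkyl group.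

Every barrier is taken from the separated molecules; every barrier here is an electronic energy at B3LYP-D3(BJ)/def2-SVP; the structures are the gas-phase ones throughout, and a solvent model is laid on them in single-point calculations. For this step the calculation gives a barrier of 5.7 kcal/mol in a conductor-like polarizable continuum model of acetonitrile and of 3.7 kcal/mol in the SMD (solvation model based on density) continuum model of acetonitrile, a shift of -2.0 kcal/mol with the change of model. Among the steps counted for the class, 95 in all, the shifts centre on a median of -1.9 kcal/mol, with eight of ten inside -2.2 kcal/mol to -1.3 kcal/mol; this step is one of the counted; it lies within that span. As for a further step of this class, the class's rule gives that step's barrier in the SMD model of acetonitrile as the one in the conductor-like model of acetonitrile less 1.9 kcal/mol, in most cases within 0.6 kcal/mol, the span's greatest distance from the median; no error of a continuum model is in that margin, only the spread of the shift. Carried out on this step, the rule gives 5.7 kcal/mol less 1.9 kcal/mol, that is 3.8 kcal/mol, beside 3.7 kcal/mol computed in the SMD model of acetonitrile, a distance of 0.1 kcal/mol, inside the margin; without the 1.9 kcal/mol of the rule the gap is 2.0 kcal/mol.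

How often such an estimate holds was counted on some computed cases of the class; for further cases it may hold less often.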